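A: Take the groups on the reacting atoms in `CC(C)=C1NC(=O)C2=C1O[C@@H](C[C@H](C)[OH:5])CC2=O.Cn1cc[n+:9]([C:8](C)=O)c1.CC(=O)[O-:2]>>CC(C)=C1NC(=O)C2=C1O[C@@H](C[C@H](C)[O:5][C:8](C)=O)CC2=O.CC(=O)[OH:2].Cn1cc[n:9]c1`. O5 is the hydroxyl oxygen of the substrate, and it is bonded to a carbon that also bears a methyl group and a methylene group.

B: And the other partners?

A: C8 is the carbonyl carbon of the acetyl methylimidazolium. It bears a methyl group and a carbonyl oxygen, and it is bonded to N9, the ring nitrogen with the formal positive charge as drawn. O2 is an oxygen of the acetate, and it has the formal negative charge.

B: Which bonds change?

A: O5-C8 forms and H5-O2 forms, while C8-N9 breaks and O5-H5 breaks. In kind, the step is an acyl transfer from an acyl imidazolium ion to an alcohol, with a carboxylate taking the proton.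

B: What should one expect from the drawings alone?

A: The forecaster was given the structures, the bonds that change, the method and what was asked, but no number. The forecaster reasoned that the acetyl methylimidazolium was a very strong acylating agent because its leaving group was neutral.

B: Would that alone decide the barrier?

A: The forecaster argued that the reference would be a tightly bound ion pair in the gas phase. That binding should be partly lost as charge shifts from the acetate towards O5. The alcohol would also be far less acidic than acetic acid in the gas phase. Removing the proton should become favourable only as O5 bonds to C8. The forecaster inferred one value for the barrier from these opposing points.

B: And the proton?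

A: The forecaster reasoned, mistakenly, that acetate was a much stronger base in the gas phase than the alcohol was an acid; acetate is in fact a weaker base than the alkoxide. The forecaster reasoned that O5 would become more acidic as it bonded to the cationic acyl centre. H5 should therefore be roughly shared at the transition state and should lie slightly closer to O2 than to O5.

B: What does the transition state look like?

A: The optimised structure shows lengths of 1.92 Å for O5-C8 and 1.12 Å for H5-O2 and 1.51 Å for C8-N9 and 1.31 Å for O5-H5 in the transition state.

B: And the reactant, for the bonds that break?

A: Its structure shows a C8-N9 distance of 1.45 Å at the path's start, beside an O5-H5 separation of 1.00 Å at the path's start.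

B: Then the product, for the bonds that form?

A: There the computation returns O5-C8 of length 1.36 Å at the path's product end, beside H5-O2 at 0.98 Å at the end of the path.

B: What about H5 at the saddle?

A: On its two distances: the blind forecast of 1.18 Å for H5-O2 in the transition state proved 0.06 Å too long. The forecast of 1.25 Å for O5-H5 was 0.06 Å too short.

B: Lengths are one measure. What about the bonding?

A: The bond orders are Wiberg's, taken from GFN2-xTB. At C8 the structure has an O5-C8 bond order of 0.38 at the saddle, beside a C8-N9 bond order of 0.82. Around H5 stand an H5-O2 bond order of 0.53 and an O5-H5 bond order of 0.31.

B: What is the barrier?

A: Both energies and geometries were computed with OrbMol v2, which is a neural network potential. The potential imitates ωB97M-V with def2-TZVPD. A small network taught on related steps at the potential's target DFT level corrected the electronic energies. Energies are gas-phase electronic energy, counted from the path's first minimum; at the reactant end the molecules form one complex. The calculation finds a 10.1 kcal/mol barrier. The blind forecast of 13.0 kcal/mol for the barrier came out 2.9 kcal/mol too high. The start is one located arrangement of the partners, in one conformer, which need not be the lowest.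

B: And the energy of the whole step?

A: This step has an energy of reaction of -17.6 kcal/mol, from start to end of the path, the products staying together as one complex. Zero-point energy is not part of the electronic energies, and a hydrogen moves in this step. The path ends with the imidazole off the carbon, and a shallow adduct in between cannot be ruled out at the reference level.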